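The bonds to be made and broken in `C[C@H:3]1[CH:5]=[C:2](c2ccc(F)cc2)[CH2:8][S:9]1(=O)=O>>C/[CH:3]=[CH:5]\[C:2](c1ccc(F)cc1)=[CH2:8].O=[S:9]=O` are these: C3-S9 and C8-S9 break, and no bond forms between atoms that were apart. The reactant is a five-membered ring of C3, C5, C2, C8 and S9. C3 carries the methyl group, C2 carries the fluorophenyl group, and S9 carries two oxygen atoms, which it keeps in the departing molecule. The ring double bond lies between C5 and C2. When S9 leaves, C3-C5 rises to a double bond, C2-C8 rises to a double bond, and C5-C2 drops to a single bond. The four carbons stay joined in a chain, with C3 and C8 as its ends. The step drawn here, read from left to right, is a cheletropic loss of sulfur dioxide from a 3-sulfolene to a diene.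

This discussion concerns one saddle point. It and the minima on both sides were optimised at B3LYP-D3(BJ)/def2-SVP, and each of the other levels here is a single point on those geometries. Three questions stand open. How high is the barrier to losing S9 at each level? How far does that number differ from one level to another? And what reaction energy belongs to each level? For the energies below, the level is B3LYP-D3(BJ)/def2-SVP in the gas phase and the energies are given in electronic energy, unless something else is named; a barrier is counted from the reactant at its lowest located minimum.

The shifts come before the barriers themselves, taken one level at a time. How far does the dispersion term count at the geometry's own level? At B3LYP-D3(BJ)/def2-SVP, in electronic energy, the D3(BJ) dispersion term moves the barrier, counted from the reactant at its lowest located minimum, by 0.8 kcal/mol, which counts as about the same. What does the change to PBE0-D3(BJ)/def2-SVP do, with the basis set left as it was? In electronic energy in the gas phase, the change from B3LYP-D3(BJ)/def2-SVP to PBE0-D3(BJ)/def2-SVP//B3LYP-D3(BJ)/def2-SVP raises the barrier, counted from the reactant at its lowest located minimum, by 7.7 kcal/mol. And the change to ωB97X-D/def2-SVP, on that basis set again? In electronic energy in the gas phase, the change from B3LYP-D3(BJ)/def2-SVP to ωB97X-D/def2-SVP//B3LYP-D3(BJ)/def2-SVP raises the barrier, counted from the reactant at its lowest located minimum, by 9.2 kcal/mol. And the last change, which takes in the basis set as well? In electronic energy in the gas phase, the change from B3LYP-D3(BJ)/def2-SVP to ωB97M-V/def2-TZVP//B3LYP-D3(BJ)/def2-SVP raises the barrier, counted from the reactant at its lowest located minimum, by 14.5 kcal/mol.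

Now the barriers, in the same order. The calculation gives a 23.8 kcal/mol barrier in electronic energy above the reactant at its lowest located minimum at B3LYP-D3(BJ)/def2-SVP in the gas phase. For the level that lacks the dispersion term, the figure is a 24.6 kcal/mol barrier in electronic energy above the reactant at its lowest located minimum at B3LYP/def2-SVP//B3LYP-D3(BJ)/def2-SVP in the gas phase. The next single point yields a 31.5 kcal/mol barrier in electronic energy above the reactant at its lowest located minimum at PBE0-D3(BJ)/def2-SVP//B3LYP-D3(BJ)/def2-SVP in the gas phase. Behind it stands a 33.0 kcal/mol barrier in electronic energy above the reactant at its lowest located minimum at ωB97X-D/def2-SVP//B3LYP-D3(BJ)/def2-SVP in the gas phase. The final single point, on the other basis set, returns a 38.3 kcal/mol barrier in electronic energy above the reactant at its lowest located minimum at ωB97M-V/def2-TZVP//B3LYP-D3(BJ)/def2-SVP in the gas phase.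

Each level also assigns an energy to the change from `C[C@H]1C=C(c2ccc(F)cc2)CS1(=O)=O` to the separate molecules `C=C(/C=C\C)c1ccc(F)cc1` and `O=S=O`. The step carries a 12.5 kcal/mol reaction energy in electronic energy between the separate, relaxed molecules of the two sides at B3LYP-D3(BJ)/def2-SVP in the gas phase. For the level that lacks the dispersion term, the figure is a 6.4 kcal/mol reaction energy in electronic energy between the separate, relaxed molecules of the two sides at B3LYP/def2-SVP//B3LYP-D3(BJ)/def2-SVP in the gas phase. The next single point brings a 23.7 kcal/mol reaction energy in electronic energy between the separate, relaxed molecules of the two sides at PBE0-D3(BJ)/def2-SVP//B3LYP-D3(BJ)/def2-SVP in the gas phase. Then comes a 15.9 kcal/mol reaction energy in electronic energy between the separate, relaxed molecules of the two sides at ωB97X-D/def2-SVP//B3LYP-D3(BJ)/def2-SVP in the gas phase. The sequence closes with a 20.7 kcal/mol reaction energy in electronic energy between the separate, relaxed molecules of the two sides at ωB97M-V/def2-TZVP//B3LYP-D3(BJ)/def2-SVP in the gas phase.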